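The forecaster could see the structures and the bonds that change, and it could see no number of the calculation. The step as drawn runs `CC(=O)[C@H:2]([CH2:9]C(F)(F)F)[O:1][CH:4]=[O:6]>>CC(=O)/[CH:2]=[CH:9]/C(F)(F)F.[O:1]=[CH:4][OH:6]`. As drawn, from left to right, this step is an ester pyrolysis (syn elimination of an acid from a carboxylic or carbonic ester).

C2 bears the acetyl group and O1 of the formate, and the neighbouring C9 bears the trifluoromethyl group and H9. The H9-C9 and C2-O1 bonds break, and H9-O6 forms. C9-C2 rises to a double bond, O1-C4 rises to a double bond and C4-O6 drops to a single bond.

How high should the barrier be? The forecaster reasoned that the acetyl group on C2 would raise the cost of stretching C2-O1. It argued that conjugation of the forming alkene with that carbonyl should ease the step. The forecaster thought the trifluoromethyl group on C9 would acidify H9 and help the hydrogen transfer, but that it would also withdraw electron density from the forming alkene. The forecaster concluded that these effects would roughly offset.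

What should the transition state look like? The forecaster pictured a ring of six atoms through O6, C4, O1, C2, C9 and H9. It reasoned that H9 would sit roughly midway between C9 and O6, slightly closer to the oxygen. The forecaster judged the transition state central overall.

What does the step cost from end to end? What follows is electronic energy at PBE0-D3(BJ)/def2-TZVP on geometries from B3LYP-D3(BJ)/def2-SVP in the gas phase, with each barrier counted from the reactant at its lowest located minimum, wherever nothing else is named. The step carries a reaction energy of 19.4 kcal/mol between the separate, relaxed molecules of the two sides, in electronic energy at PBE0-D3(BJ)/def2-TZVP//B3LYP-D3(BJ)/def2-SVP in the gas phase.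

What does a surrounding medium do to the climb? The barrier, counted from the reactant at its lowest located minimum, moves by 0.9 kcal/mol on the way from the gas phase into the SMD (solvation model based on density) continuum model of acetonitrile, at B3LYP-D3(BJ)/def2-SVP, in electronic energy: the two values count as about the same. The barrier, counted from the reactant at its lowest located minimum, moves by 0.6 kcal/mol on the way from the gas phase into the SMD (solvation model based on density) continuum model of toluene, at B3LYP-D3(BJ)/def2-SVP, in electronic energy: the two values count as about the same.

How high is the barrier itself? Level after level on the same structures (the saddle point and the minima on both sides, from B3LYP-D3(BJ)/def2-SVP), the barrier in electronic energy above the reactant at its lowest located minimum in the gas phase reads 46.8 kcal/mol at B3LYP-D3(BJ)/def2-SVP, 54.0 kcal/mol at M06-2X/def2-TZVP, 49.0 kcal/mol at PBE0-D3(BJ)/def2-SVP, 51.5 kcal/mol at ωB97X-D/def2-TZVP and 48.6 kcal/mol at PBE0-D3(BJ)/def2-TZVP. The blind forecast of 41.0 kcal/mol for the barrier in electronic energy above the reactant at its lowest located minimum at PBE0-D3(BJ)/def2-TZVP//B3LYP-D3(BJ)/def2-SVP in the gas phase was 7.6 kcal/mol too low.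

Where does the moving hydrogen stand? On the carbon side, the path opens with H9-C9 at 1.10 Å at the reactant end of the path, and the saddle point has H9-C9 at 1.34 Å at the transition state. The forecast of 1.36 Å for H9-C9 was 0.02 Å too long, which counts as a hit. On the oxygen side, the path ends with H9-O6 at 0.99 Å at the product end of the path, and the saddle point has H9-O6 at 1.27 Å at the transition state. The forecast of 1.28 Å for H9-O6 was 0.01 Å too long, which counts as a hit.

What happens at the leaving oxygen? The path runs from C2-O1 at 1.44 Å at the reactant end of the path to C2-O1 at 1.97 Å at the transition state, and the saddle point has an angle H9-C9-C2-O1 of 11° at the transition state.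

How far have the bonds come at the transition state? The bond orders are of Wiberg's kind, in the IAO basis and the charges are IAO charges, at B3LYP-D3(BJ)/def2-SVP. The bond order of H9-C9 at the transition state, 0.43, and that of C2-O1, 0.39, are about the same. Beside them stands an H9-O6 bond order of 0.39 at the transition state. Around C4 the structure has an O1-C4 bond order of 1.45 and a C4-O6 bond order of 1.47, and between the two carbons it has a C9-C2 bond order of 1.32. O1 passes from -0.33 e on O1 at the reactant end of the path to -0.44 e on O1 at the transition state.

Where does the transition state lie along the path? H9-O6 stands at 52% of its change in bond order, and H9-C9 stands at 54% of its change in bond order. C2-O1 stands at 58% of its change in bond order. H9-C9 and H9-O6 are about equally far along at the transition state, and C2-O1 and H9-C9 are about equally far along at the transition state. The three forming and breaking bonds have made 54% of their change in bond order on average at the transition state. Along the path the bonds change in one stage. The blind forecast that the transition state would be central holds: the transition state is central.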